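Notes to self, the step to reason through: `COC/[N:4]=[C:8](\C)[N:2]=[N+:3]=[N-:1]>>COC[n:4]1[c:8](C)[n:2][n:3][n:1]1`.

On seeing these structures, the forecaster thought that the end nitrogen N1 would swing round onto the imine nitrogen N4 and that an open conjugated chain would become a ring. The step drawn here, read from left to right, is an azide-tetrazole ring closure.

Reading the drawing: N4 carries the methoxymethyl group and is double-bonded to C8, C8 carries the methyl group and N2, and N2, N3 and N1 make up the azide chain, with the formal plus on N3 and the formal minus on N1. The product has a five-membered ring of four nitrogens and one carbon, and it carries no formal charges. Both groups stay where they were, the methoxymethyl group on N4 and the methyl group on C8. The bond that forms is N4-N1, and the bonds that change in bond order are C8-N2, N4-C8, N2-N3 and N3-N1.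

The forecaster reasoned that the lone pair on N4 would reach for N1 while the azide chain bends. It reasoned that the methoxymethyl group would not conjugate strongly but would slightly raise the nucleophilicity of N4. The methyl group on C8 was thought to be a weak donor to that carbon. The forecaster concluded that the two groups would lower the barrier a little. The forecaster reasoned that the main cost would be bending the azide and reorganising the pi system, and that forming the new sigma bond would cost less. The forecaster concluded that N4-N1 would still be long at the transition state and that this transition state would be early.

Three questions go into the calculation: how high is the climb, how long is N4-N1 at the saddle point, and what does the saddle point look like?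

First the convention for every energy that comes next: energies are given in enthalpy at ωB97M-V/def2-TZVP//B3LYP-D3(BJ)/def2-SVP in the gas phase, unless something else is named, and a barrier is counted from the minimum at the reactant end of the path. As for the route itself, the path runs in one stage. The saddle point on that path has a single imaginary frequency of 271i cm-1.

Does the medium move the climb? Going from the gas phase to the SMD (solvation model based on density) continuum model of acetonitrile at B3LYP-D3(BJ)/def2-SVP, in electronic energy, moves the barrier, counted from the reactant at its lowest located minimum, by 0.1 kcal/mol, which counts as about the same. Then toluene: going from the gas phase to the SMD (solvation model based on density) continuum model of toluene at B3LYP-D3(BJ)/def2-SVP, in electronic energy, moves the barrier, counted from the reactant at its lowest located minimum, by 0.1 kcal/mol, which counts as about the same.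

Back to the gas phase and to the height of the climb itself, which is the first of the three questions. On the geometries optimised at B3LYP-D3(BJ)/def2-SVP, the saddle point's and those of the minima on both sides, the barrier in enthalpy above the minimum at the reactant end of the path in the gas phase comes to 12.1 kcal/mol at B3LYP-D3(BJ)/def2-SVP, 10.3 kcal/mol at B3LYP-D3(BJ)/6-31G(d), 12.6 kcal/mol at PBE0-D3(BJ)/def2-TZVP, 12.9 kcal/mol at ωB97X-D/6-311+G(d,p) and 12.5 kcal/mol at ωB97M-V/def2-TZVP. The blind forecast of 21.0 kcal/mol for the barrier in enthalpy above the minimum at the reactant end of the path at ωB97M-V/def2-TZVP//B3LYP-D3(BJ)/def2-SVP in the gas phase lies 8.5 kcal/mol over the calculated value.

Across the whole step, from the open chain to the ring, the calculation has a -22.4 kcal/mol reaction energy in enthalpy between the minima at the two ends of the path at ωB97M-V/def2-TZVP//B3LYP-D3(BJ)/def2-SVP in the gas phase.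

On to the second question, the new bond. The finished ring has N4-N1 measuring 1.35 Å at the product end of the path, and the saddle point has N4-N1 measuring 2.20 Å at the transition state. The forecast of 1.95 Å for N4-N1 is 0.25 Å shorter than the calculated value.

The third question needs the bonds themselves. By bond order is meant the Wiberg bond order in the IAO basis, by charge the IAO charge, at B3LYP-D3(BJ)/def2-SVP. For the new bond the optimised structure shows N4-N1 with a bond order of 0.31 at the transition state, and N4-N1 stands at 23% of its change in bond order. Along the rest of the framework the saddle point has C8-N2 with a bond order of 1.14, N4-C8 with a bond order of 1.71 and N3-N1 with a bond order of 2.23. The blind forecast that the transition state would be early holds: this is an early transition state.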